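Here is the drawing: `[CH2:7]1[C@H](N(c2ccc(Cl)c(c2)Cl)C[CH2:1][N:6]1[C:3](=[O:5])[C:4]([F:2])(F)Cl)C(=O)NCc1cccs1`. I start at the thiophene. A methylene links it to an amide nitrogen. That amide's carbonyl sits on a carbon of a piperazine ring. The ring nitrogen beside that carbon carries a dichlorophenyl group. I go round the ring to N6, flanked by C1 and C7. N6 holds C3, and C3 holds O5 and C4. C4 bears chlorine and fluorine. The moving part is C3-N6. The motion is a turn around the bond from carbon to nitrogen of a tertiary amide. I keep my eye on that axis. The coordinates and energies were obtained with OrbMol v2, a neural network potential.

The forecaster read C3-N6 as an amide bond with partial double-bond character and took the barrier to come mainly from losing overlap between the N6 lone pair and the carbonyl. The withdrawing chlorodifluoromethyl group seemed to make C3 hungrier for that lone pair, which pushed the barrier up, while the bulky C4 group crowded the ring methylene on its side and eased the twist. The ring also appeared to let N6 pyramidalise readily at the transition state, and the gas phase offered nothing to stabilise the polar form, which pulled the estimate a little below the usual amide figure. The forms before and after the turn differed only in which ring methylene faced O5. The forecaster favoured the form after the turn slightly, with the substituted side of the ring beside the small oxygen and away from C4, and with the side-chain amide hydrogen perhaps reaching O5. At the saddle point, the axis was pictured as losing its double-bond character and stretching toward a single bond to an acyl carbon.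

Now the calculation. The potential was trained to match ωB97M-V in def2-TZVPD. I take the energies first. Gas-phase electronic energy is meant, counted from the first minimum. The path climbs to a saddle point 16.1 kcal/mol above the start. A single initial conformer lies behind the barrier. For the barrier the forecast stood at 16.0 kcal/mol, 0.1 kcal/mol too low. The end lies 1.5 kcal/mol above the start, and I read a return barrier of 14.6 kcal/mol. The guess of -0.5 kcal/mol for end minus start ended up 2.0 kcal/mol too low.

Now the geometry. The side of O5 is held by C1 before the turn and by C7 after the turn. The torsion O5-C3-N6-C7 is about -165° before the turn, 68° in the transition structure and about 0° after the turn. The torsion angle O5-C3-N6-C1 is about -5° before the turn, -62° at the transition state and about 180° after the turn. At the saddle point C1 and C7 straddle the carbonyl plane and lean toward O5. Before the turn C3-N6 is 1.35 Å, at the saddle point 1.41 Å, after the turn 1.35 Å. For the axis at the saddle point the guess came to 1.44 Å, 0.03 Å too long. The sum of the three bond angles at N6 reads about 340° at the transition state, against 358° before the turn and 360° after the turn. Just one of the two ways over the top was followed. I move out to C4. C3-C4 goes from 1.55 Å through 1.55 Å at the saddle point to 1.56 Å. The dihedral angle N6-C3-C4-F2 reads -54° at the transition state, against about 165° before the turn and about 60° after the turn. The group joined through C3-C4 turns as well.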